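Let's start with the bonds that have to be made and broken, and here is the reaction as drawn: `C[C:10]1=[C:4](c2ccccc2F)[CH2:6][CH:2]=[CH:9][CH2:7]1>>C[c:10]1[c:4](-c2ccccc2F)[cH:6][cH:2][cH:9][cH:7]1.[H][H]`. One bond forms, H6-H7. Two bonds break, H6-C6 and C7-H7. What does that do to the carbon skeleton?

Look at the reactant, `C[C:10]1=[C:4](c2ccccc2F)[CH2:6][CH:2]=[CH:9][CH2:7]1`. You have a ring of six carbons in which C4-C10 and C9-C2 are drawn double, and C6-C4, C6-C2, C10-C7 and C7-C9 are drawn single. C6 and C7 are the two ring carbons that carry two hydrogens each: H6 is bonded to C6, and H7 is bonded to C7. Where do those two carbons stand? Walk round the ring from C6 by way of C4 and C10, and you reach C7 at the third bond. Go the other way, by way of C2 and C9, and you reach it at the third bond too. So the two hydrogens that pair up come from opposite corners of the ring.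

And the substituents? C10 carries the methyl group and C4 carries the fluorophenyl ring, with its fluorine on the carbon next to the link. Neither group has a bond on the list of those that change. C2 and C9 carry one hydrogen each, and both keep it.

What do you get in the end? Take H6 off C6 and H7 off C7, and each of those carbons keeps one hydrogen. C6-C4, C6-C2, C10-C7 and C7-C9 each gain double-bond character, C4-C10 and C9-C2 give up part of theirs, and the six-membered ring becomes a benzene ring. The products are `Cc1ccccc1-c1ccccc1F`, two linked benzene rings, and `[H][H]`.

How high is the climb to the saddle point of this step?

Energies are electronic, at B3LYP-D3(BJ)/def2-SVP; the barrier is counted from the minimum at the reactant end of the path; each number in a solvent rests on single points at the gas-phase geometries and is set against the gas phase; 0.5 kcal/mol or less counts as about the same. The calculation gives this step a barrier of 45.7 kcal/mol in the gas phase. The conductor-like model lowers the barrier by 0.4 kcal/mol in acetonitrile and lowers it by 0.3 kcal/mol in toluene: both count as about the same as in the gas phase. SMD lowers the barrier by 0.3 kcal/mol in acetonitrile and leaves it unchanged to the tenth of a kcal/mol in toluene: both count as about the same as in the gas phase. For each solvent the two continuum models, the conductor-like one and SMD, give barriers within 0.5 kcal/mol of each other. Charges are IAO charges. The named atoms are the ring carbons C10, C4, C6, C2, C9 and C7 and the hydrogens H6 and H7: at them H6-H7 forms, H6-C6 and C7-H7 break, and the ring bonds C6-C4, C6-C2, C10-C7, C7-C9, C4-C10 and C9-C2 change their order. Signs aside, the named atoms bear 0.37 e less charge at the transition state than at the reactant end of the path. Of every 100 steps computed alike whose named atoms bear over 0.10 e less charge, signs aside, at the transition state, acetonitrile in the conductor-like model lowers the barrier in 31, leaves it about the same in 35 and raises it in 34: this step is one of the 35 with about the same barrier; in SMD acetonitrile leaves this step's barrier about the same.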